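`O[C@H:4]1[CH2:7][C@H:2]1O`

Two bonds have to break and one has to form. C4-C2, one edge of the three-membered carbon ring of `O[C@H:4]1[CH2:7][C@H:2]1O`, breaks. C7-H7 on the ring methylene carbon breaks as well. C2-H7 forms, so that the hydrogen ends up on the carbinol carbon C2. The drawn structures also show that C4-C7 rises to a double bond. The result is the open-chain enol `O/[CH:4]=[CH:7]\[CH2:2]O`, in which C4 keeps its hydroxyl group, C7 stands in the middle of the chain and C2 has become a hydroxymethyl end. At the saddle point the reacting atoms C2, C4, C7 and H7 form a ring of four atoms.

The saddle point and the minima on both sides of it were optimised at B3LYP-D3(BJ)/def2-SVP in the gas phase; the remaining levels enter as single points on those structures. What can be examined in this case is therefore narrow. How high is the barrier for this hydrogen shift with ring opening? What does each of the other levels give for it, and for the reaction energy? How far does each number stand from that of the geometry's own level?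

A convention is needed for the energies: barriers are counted from the minimum at the reactant end of the path; unless something else is named they are given in electronic energy, in the gas phase, at B3LYP-D3(BJ)/def2-SVP. For the ring opening, with the saddle point and the minima on both sides kept as optimised at B3LYP-D3(BJ)/def2-SVP, the barrier in electronic energy above the minimum at the reactant end of the path in the gas phase comes to 65.5 kcal/mol at B3LYP-D3(BJ)/def2-SVP, 66.0 kcal/mol at B3LYP/def2-SVP, 66.4 kcal/mol at M06-2X/def2-TZVP and 63.4 kcal/mol at ωB97M-V/def2-TZVP.

The reaction energies are taken in the same order of levels. The geometry's own level yields a reaction energy of -15.3 kcal/mol in electronic energy between the minima at the two ends of the path at B3LYP-D3(BJ)/def2-SVP in the gas phase. Leaving out the dispersion term yields a reaction energy of -14.9 kcal/mol in electronic energy between the minima at the two ends of the path at B3LYP/def2-SVP//B3LYP-D3(BJ)/def2-SVP in the gas phase. The third value is a reaction energy of -10.6 kcal/mol in electronic energy between the minima at the two ends of the path at M06-2X/def2-TZVP//B3LYP-D3(BJ)/def2-SVP in the gas phase. The fourth is a reaction energy of -12.0 kcal/mol in electronic energy between the minima at the two ends of the path at ωB97M-V/def2-TZVP//B3LYP-D3(BJ)/def2-SVP in the gas phase.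

There remain the shifts of the barrier against the geometry's own level. For the dispersion term, at B3LYP-D3(BJ)/def2-SVP, in electronic energy, the D3(BJ) dispersion term moves the barrier, counted from the minimum at the reactant end of the path, by 0.5 kcal/mol, which counts as about the same. For the next level in the series, going from B3LYP-D3(BJ)/def2-SVP to M06-2X/def2-TZVP//B3LYP-D3(BJ)/def2-SVP, in electronic energy in the gas phase, moves the barrier, counted from the minimum at the reactant end of the path, by 0.9 kcal/mol, which counts as about the same. Finally, going from B3LYP-D3(BJ)/def2-SVP to ωB97M-V/def2-TZVP//B3LYP-D3(BJ)/def2-SVP, in electronic energy in the gas phase, lowers the barrier, counted from the minimum at the reactant end of the path, by 2.1 kcal/mol.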